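Look at the starting ring with me, `C[c:8]1[n:6][cH:3][c:4](O)[nH:9]1`, and go round its five atoms. C8 carries a methyl group and sits between the two nitrogens, N6 and N9. N9 bears a hydrogen. C4 is next to N9 and carries a hydroxy group. C3 bears one hydrogen and links C4 to N6. Now the other side of the arrow, `[H]/[N:9]=[C:4](\O)[C@@H:3]1[N:6]=[C:8]1C`. What has happened to C8? It is no longer joined to N9, and it is joined to C3. So C8-N9 breaks and C8-C3 forms, and the three atoms C3, N6 and C8 make up a small ring of their own. As drawn, C3-C4 drops to a single bond and C4-N9 rises to a double bond outside that small ring, with the hydroxy group still on C4 and the hydrogen still on N9. At the saddle point the reacting atoms form a ring of four atoms.

What would you say about this step from the drawings alone? A forecaster who saw no number tried it. The forecaster reasoned that the starting ring is a comfortable arrangement and that a three-membered ring with a double bond inside it should be very costly. It expected the barrier to be very high for that reason. The forecaster thought that such a costly product should put the transition state late, with the small ring close to finished. The forecaster argued that C8-N9 would loosen ahead of the other bond, since the neighbouring atoms could take up what the breaking bond releases. It pictured C8 swinging over to C3 only afterwards, so that the path would have one saddle point but would run as an opening stage and then a closing stage.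

Now let us walk the path. Two conventions before any number: bond orders are Wiberg bond orders in the IAO basis, and energies are given in electronic energy at B3LYP-D3(BJ)/def2-SVP in the gas phase, unless something else is named, and a barrier is counted from the minimum at the reactant end of the path.

Where do C8 and its two partners stand near the start of the bond changes? In the calculation, 25% into the stretch of the path in which the bonds change, the electronic energy at B3LYP-D3(BJ)/def2-SVP in the gas phase stands at 46.3 kcal/mol above the minimum at the reactant end of the path; C8-C3 is 2.21 Å long (bond order 0.14), C8-N9 is 1.93 Å long (0.65). Keep your eye on the same two bonds and move on to a point just past the top. There, 74% into that stretch the energy stands at 91.9 kcal/mol; C8-C3 is 1.89 Å long (bond order 0.51), C8-N9 is 2.27 Å long (0.17). Compare the two pairs of bond orders for yourself.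

Which bond goes ahead of the other? On the sequence, the blind forecast that C8-N9 would change before C8-C3 along the path holds: along the path C8-C3 lags behind C8-N9. And does the path break up into separate parts? The forecast that the path would run in two stages does not hold: the path runs in one stage.

Where on the way is the top? For the location of the saddle point, the forecast that the transition state would be late does not hold: judged by how far the bond changes have come, the transition state is central.

How high is that top? The path itself has a barrier of 93.6 kcal/mol in electronic energy above the minimum at the reactant end of the path at B3LYP-D3(BJ)/def2-SVP in the gas phase. A second level on the same geometries yields a barrier of 90.8 kcal/mol in electronic energy above the minimum at the reactant end of the path at ωB97M-V/def2-TZVP//B3LYP-D3(BJ)/def2-SVP in the gas phase. As to the height, the blind forecast of 72.0 kcal/mol for the barrier in electronic energy above the minimum at the reactant end of the path at B3LYP-D3(BJ)/def2-SVP in the gas phase came out 21.6 kcal/mol too low.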